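`C[C@H:3]1[CH:1]=[C:9](c2cccc([N+](=O)[O-])c2)[CH2:4][N:5]=[N:8]1`

C3-N8 and C4-N5 have to break in `C[C@H:3]1[CH:1]=[C:9](c2cccc([N+](=O)[O-])c2)[CH2:4][N:5]=[N:8]1>>C/[CH:3]=[CH:1]\[C:9](c1cccc([N+](=O)[O-])c1)=[CH2:4].[N:5]#[N:8]`, and the bonds to be made are made between atoms already joined: C3-C1 rises to a double bond, C9-C4 rises to a double bond and N5-N8 rises to a triple bond, while C1-C9 drops to a single bond.

As drawn, from left to right, this step is a retro-Diels-Alder loss of dinitrogen from a 3,6-dihydropyridazine to a diene.

What is the reactant? In `C[C@H:3]1[CH:1]=[C:9](c2cccc([N+](=O)[O-])c2)[CH2:4][N:5]=[N:8]1` six atoms form one ring, four carbons and two nitrogens, in the order C3, C1, C9, C4, N5, N8 and back to C3. The ring holds two double bonds, C1-C9 and N5-N8, and the two nitrogens are neighbours between C3 and C4.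

What sits at the reacting atoms? C3 bears a methyl group and one hydrogen, and it is the one stereocentre of the ring. C1 bears one hydrogen. C9 bears no hydrogen; its substituent is a phenyl ring with a nitro group meta to C9. C4 is a methylene carbon with two hydrogens. N5 and N8 carry no substituent.

What comes out? N5 and N8 leave as dinitrogen, `N#N`, bonded to each other alone. The four carbons remain as an open chain, `[CH2:4]=[C:9](/[CH:1]=[CH:3]\C)c1cccc([N+](=O)[O-])c1`, a diene with a methylene end at C4 and, at its other end, the methyl group on C3, drawn cis to C9 across the new double bond; the aryl group stays on C9.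

Gas phase, electronic energies, barriers from the reactant at its lowest located minimum; the geometries come from B3LYP-D3(BJ)/def2-SVP.

Between B3LYP-D3(BJ)/def2-SVP and B3LYP-D3(BJ)/def2-TZVP this step's barrier moves by -1.7 kcal/mol: from 13.7 kcal/mol to 12.0 kcal/mol.

Among the 326 steps of its class computed alike the median move is -1.7 kcal/mol; between -2.0 kcal/mol and -1.2 kcal/mol lie eight of ten: this step lies inside that span.

In eight of ten or more of these steps the class's median, added to the barrier at B3LYP-D3(BJ)/def2-SVP, gave the barrier at B3LYP-D3(BJ)/def2-TZVP to within 0.5 kcal/mol: on a next step of the class computed alike allow for that much.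

Held against this step: the sum, 12.0 kcal/mol, lies 0.0 kcal/mol from the barrier at B3LYP-D3(BJ)/def2-TZVP, 12.0 kcal/mol: inside the allowance.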